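What happens to the bonds around the sulfur atom in this step, and how high is its barrier?

Start with the groups on the reacting atoms, as drawn: `O=[S:9]1(=O)[CH2:3][CH:2]=[CH:1][C@@H:8]1c1ccoc1>>O=[S:9]=O.c1cc(/[CH:8]=[CH:1]\[CH:2]=[CH2:3])co1`. As drawn, from left to right, this step is a cheletropic loss of sulfur dioxide from a 3-sulfolene to a diene.

The reactant is a five-membered ring of S9, C3, C2, C1 and C8. S9 carries two oxo oxygens besides its two ring carbons. C3 is a methylene carbon with two hydrogens, joined to S9 and C2. C8, the other neighbour of S9, is a stereocentre: it bears one hydrogen and a furan ring, attached through a furan carbon that has no bond to the ring oxygen. C2-C1 is the double bond of the ring, with one hydrogen on each of its carbons. The product side shows two molecules: sulfur dioxide, made of S9 and its two oxygens, and an open-chain diene with the methylene carbon C3 at one end and the furan ring on C8 at the other. Two bonds break, C3-S9 and C8-S9. C1-C8 rises to a double bond, C3-C2 rises to a double bond, and C2-C1 drops to a single bond. In the diene, the furan ring and C2 are drawn cis across C1-C8.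

One level serves throughout, B3LYP-D3(BJ)/def2-SVP, and the energies are electronic; no structure was relaxed in a solvent model: each such model acts on the gas-phase geometries as they are; every barrier is taken from the reactant at its lowest located minimum. This step has a barrier of 18.7 kcal/mol in the gas phase and one of 19.4 kcal/mol in a conductor-like polarizable continuum model of toluene; the shift with the change of medium is +0.7 kcal/mol. In the class as counted, 494 steps, a median shift of +0.7 kcal/mol is found, and a span of +0.1 kcal/mol to +1.2 kcal/mol for eight of ten; this step is one of the counted; it lies within that span. For a further step that belongs to this class, the barrier in the conductor-like model of toluene is estimated as the one in the gas phase plus 0.7 kcal/mol; the margin that goes with the estimate is 0.6 kcal/mol (so far does the span reach from its median); the margin is on the shift alone, not on how true the continuum model is; more than half of the median shift is margin here (0.6 kcal/mol of 0.7 kcal/mol): the direction carries to a further step, the size much less so. Put to this step, the rule gives 18.7 kcal/mol plus 0.7 kcal/mol, or 19.4 kcal/mol: to the tenth the barrier computed in the conductor-like model of toluene; with nothing added the gap would be 0.7 kcal/mol. On the same geometries the more reliable ωB97M-V/def2-TZVP gives this step a gas-phase barrier of 34.1 kcal/mol.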